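`CC[C:2]#[N+:7][CH2-:8].C[C:4](C)=[CH:3]C(F)(F)F>>CC[C:2]1=[N:7][CH2:8][C@@H:3](C(F)(F)F)[C:4]1(C)C`

`CC[C:2]#[N+:7][CH2-:8].C[C:4](C)=[CH:3]OC(F)(F)F>>CC[C:2]1=[N:7][CH2:8][C@@H:3](OC(F)(F)F)[C:4]1(C)C`

Read from left to right, both reactions drawn here are of one class: each is a 1,3-dipolar cycloaddition of a nitrile ylide to an alkene.

Same in both: the nitrile ylide and the atoms that react. The ylide is a chain of three atoms, C2, N7 and C8. C2 carries an ethyl group and is triple-bonded to N7, N7 has the formal plus charge, and C8 is a methylene end with the formal minus charge. The partner is an alkene with a double bond between C4 and C3. C4 carries two methyl groups; C3 carries one hydrogen and the group that varies.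

Two bonds form in each reaction: C2-C4 and C8-C3. As drawn, no bond breaks. C4-C3 drops to a single bond, and the carbon-nitrogen triple bond of the ylide becomes a double bond.

The one change is the group on C3, an atom that gets a new bond. In the trifluoromethyl member, that group is attached through its carbon. In the trifluoromethoxy member, it is attached through its oxygen, and the three fluorines sit on the carbon beyond that oxygen.

Each product is a five-membered ring of C2, N7, C8, C3 and C4, with the ethyl group on C2, two methyl groups on C4 and the varied group on C3, drawn as a stereocentre.

Which barrier is the lower is said only for gaps over 1.0 kcal/mol; all barriers here are electronic energies in the gas phase; both members' barriers are counted from the separated molecules; the energies at both levels rest on the geometries optimised at B3LYP-D3(BJ)/def2-SVP.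

For the trifluoromethyl member the barrier at M06-2X/def2-TZVP is 3.9 kcal/mol, for the trifluoromethoxy member it is 9.0 kcal/mol; the trifluoromethyl member's is the lower by 5.1 kcal/mol.

At ωB97M-V/def2-TZVP, the trifluoromethyl member has a barrier of 3.6 kcal/mol and the trifluoromethoxy member one of 8.4 kcal/mol: the two lie 4.8 kcal/mol apart, and the trifluoromethyl member has the lower barrier.

Going from M06-2X/def2-TZVP to ωB97M-V/def2-TZVP, the barrier of the trifluoromethyl member moves by -0.3 kcal/mol, that of the trifluoromethoxy member by -0.6 kcal/mol; the trifluoromethoxy member's barrier less the trifluoromethyl member's makes a gap of +5.1 kcal/mol before the change and of +4.8 kcal/mol after, a move of 0.3 kcal/mol.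

With 102 pairs of 130 reactions of this class counted, 0.3 kcal/mol is the median size of a barrier's move and 0.2 kcal/mol that of a gap's; eight of ten gaps move by 0.4 kcal/mol or less; where the gap is called at M06-2X/def2-TZVP, in 80 pairs, the order holds at ωB97M-V/def2-TZVP in 77, turns in none and is too close to call in 3; this pair is among those counted.

With a further pair of the class in view, the gap at ωB97M-V/def2-TZVP is usually found within 0.4 kcal/mol of the gap at M06-2X/def2-TZVP; a barrier by itself moves by 0.3 kcal/mol in the median, more than a gap (0.2 kcal/mol) but less than twice as far; these numbers leave aside how near either level comes to the truth.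

With 0.3 kcal/mol, the move of this pair's gap lies within the allowance of 0.4 kcal/mol; the order of the two holds, with the trifluoromethyl member the lower at M06-2X/def2-TZVP as at ωB97M-V/def2-TZVP.

How often such an estimate holds was counted on some computed cases of the class; for further cases it may hold less often.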